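`O=[C:8]1[CH:3]=[C:7](C(F)(F)F)[C@@H:1]1OC(F)(F)F`

A: Take the four ring carbons one at a time. C8 is the carbonyl carbon, doubly bonded to oxygen. C1, its neighbour, is the ring's one stereocentre and carries a hydrogen and the trifluoromethoxy group, attached through oxygen. C7, next along, carries the trifluoromethyl group, and C3 carries a hydrogen.

B: So the ring double bond is C3-C7?

A: Yes. C3 and C7 are the two alkene carbons, so the trifluoromethyl group stands on the alkene and the trifluoromethoxy group on the saturated carbon beside it. The reaction as drawn is `O=[C:8]1[CH:3]=[C:7](C(F)(F)F)[C@@H:1]1OC(F)(F)F>>O=[C:8]=[CH:3]/[C:7](C(F)(F)F)=[CH:1]/OC(F)(F)F`.

B: Read it from left to right. Which bonds change?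

A: The left side is a cyclobutenone with a ring of four carbons, and the right side is a vinylketene with no ring. C8-C1 breaks, so an open chain runs from C1 through C7 and C3 to C8. C8 keeps its oxygen, and C8-C3 rises to a double bond, which gives the ketene unit.

B: And the alkene?

A: It changes place. C3-C7 drops to a single bond and C7-C1 rises to a double bond.

B: What becomes of the neighbours at each carbon?

A: C8 goes from three neighbours to two. C7 has three on both sides: C3, C1 and the carbon of the trifluoromethyl group. C1 keeps its hydrogen and the trifluoromethoxy group, and it is now an alkene carbon.

B: So no bond forms as drawn?

A: None. One breaks, three change order, and the product is an isomer of the reactant.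

B: How high is the barrier to this opening?

A: No structure was relaxed in a solvent: each number there rests on single points at the gas-phase geometries and is set against the gas phase; energies are electronic, at B3LYP-D3(BJ)/def2-SVP, the barrier counted from the minimum at the reactant end of the path; 0.5 kcal/mol or less counts as about the same.

B: The calculation finds a barrier of 21.9 kcal/mol in the gas phase for this ring opening.

A: In acetonitrile the conductor-like model raises the barrier by 1.3 kcal/mol and SMD raises it by 2.0 kcal/mol.

B: In toluene the conductor-like model raises the barrier by 0.7 kcal/mol and SMD raises it by 1.3 kcal/mol.

A: In the conductor-like model the barrier comes out 0.6 kcal/mol higher in acetonitrile than in toluene.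

B: The charges are IAO charges.

A: The labelled atoms are the four ring carbons C8, C3, C7 and C1: C8-C1 breaks, C8-C3 rises to a double bond, C7-C1 rises to a double bond and C3-C7 drops to a single bond.

B: The labelled atoms bear about as much charge, whatever its sign, at the transition state as at the reactant end of the path. Of every 100 steps computed alike whose labelled atoms bear about as much charge, signs aside, at the transition state, acetonitrile in the conductor-like model lowers the barrier in 51, leaves it about the same in 33 and raises it in 16: this step is one of the 16 with the higher barrier; in SMD acetonitrile raises this step's barrier.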